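`CCC[C:7]1=[C:3](Cl)[C@@H:4]2CC[C@H:6]1[C:8]2=[O:1]`

The bonds to watch are C4-C8 and C6-C8, in `CCC[C:7]1=[C:3](Cl)[C@@H:4]2CC[C@H:6]1[C:8]2=[O:1]>>CCC[C:7]1=[CH:6]CC[CH:4]=[C:3]1Cl.[C-:8]#[O+:1]`. The step drawn here, read from left to right, is a cheletropic loss of carbon monoxide from a cyclic ketone to a diene.

The starting material is a bicyclic ketone. Its six-membered carbon ring runs through C3, C4, two methylene groups, C6 and C7, and the carbonyl carbon C8 spans C4 and C6 as a one-atom bridge, with O1 double-bonded to C8. C3 and C7 share the one carbon-carbon double bond of this molecule. C3 carries chlorine and C7 carries a propyl chain, while C4 and C6 each carry one hydrogen. The product side holds two molecules: a six-membered carbon ring with two double bonds, chlorine on C3 and the propyl chain on C7, and carbon monoxide. C4-C8 breaks and C6-C8 breaks, and no bond forms between atoms that were previously unbonded. In the ring, C4-C3 rises to a double bond, C7-C6 rises to a double bond, and C3-C7 drops to a single bond. C8 and O1 make up the carbon monoxide, drawn with a triple bond, a formal negative charge on C8 and a formal positive charge on O1.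

The comparison is of electronic energies in the gas phase; only the level of the energy changes: the geometries are those of B3LYP-D3(BJ)/def2-SVP; reaction energies are differences between the separate, relaxed molecules of the two sides. This step's reaction energy is 6.8 kcal/mol at M06-2X/def2-TZVP and 9.0 kcal/mol at ωB97M-V/def2-TZVP: a shift of +2.2 kcal/mol. Within the class, over 454 counted steps, the shift has its median at +1.8 kcal/mol; +1.0 kcal/mol to +2.6 kcal/mol holds eight of ten; among those counted, this step lies inside that span. On a further step of the class, the estimate of the reaction energy at ωB97M-V/def2-TZVP is the value at M06-2X/def2-TZVP plus 1.8 kcal/mol, usually to within 0.8 kcal/mol, as far as that span reaches from the median; the margin is on the shift between the two levels alone, not on how accurate either level is. This step by the rule: 6.8 kcal/mol plus 1.8 kcal/mol comes to 8.6 kcal/mol, against 9.0 kcal/mol at ωB97M-V/def2-TZVP; the difference, 0.4 kcal/mol, is inside the margin.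

How often such an estimate holds was counted on some computed cases of the class; for further cases it may hold less often.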